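`N#CC/C=[C:9]1\[CH2:8][C:1](=O)[O:5]1`

The bonds that have to go are C8-C9 and C1-O5, in this step: `N#CC/C=[C:9]1\[CH2:8][C:1](=O)[O:5]1>>N#CCC=[C:9]=[O:5].O=[C:1]=[CH2:8]`. As drawn, from left to right, this step is a [2+2] cycloreversion of a 4-alkylidene beta-lactone to two ketenes. The reactant, `N#CC/C=[C:9]1\[CH2:8][C:1](=O)[O:5]1`, is built on a four-membered ring of three carbons and one oxygen. Note for later: C9 is bonded to C8 and O5 and holds a double bond out of the ring to a carbon with one hydrogen, and that carbon bears a methylene capped by the cyano group. C1 is the lactone carbonyl carbon, bonded to O5 and C8, and C8 is a ring methylene. One product, `N#CCC=[C:9]=[O:5]`, is the cyano-bearing ketene: O5-C9 rises to a double bond, with C9 as the central ketene carbon. The other, `[CH2:8]=[C:1]=O`, is the unsubstituted ketene: C8-C1 rises to a double bond, with C8 as its methylene end. Neither of these double bonds joins atoms that were apart in the reactant. Electronic energies in the gas phase are used throughout; the two levels differ in how the energy is computed, not in the structures: the geometries are those of B3LYP-D3(BJ)/def2-SVP; reaction energies are differences between the separate, relaxed molecules of the two sides. This step's reaction energy is 29.3 kcal/mol at M06-2X/def2-TZVP and 30.1 kcal/mol at ωB97M-V/def2-TZVP, a shift of +0.8 kcal/mol. Within the class, over 54 counted steps, the median shift is +1.3 kcal/mol, with eight of ten between +0.9 kcal/mol and +2.4 kcal/mol; among those counted, this step lies under that span. Given a further step of the class, the reaction energy at ωB97M-V/def2-TZVP is estimated as the one at M06-2X/def2-TZVP plus 1.3 kcal/mol, with a margin of 1.1 kcal/mol, that span's farthest reach from its median; such a margin covers the move from one level to the other and says nothing of the error left at the second. For this step the rule yields 29.3 kcal/mol plus 1.3 kcal/mol, that is 30.6 kcal/mol; the calculation at ωB97M-V/def2-TZVP has 30.1 kcal/mol; the difference, 0.5 kcal/mol, is inside the margin; since the margin is the span's longer side, a step beyond the end nearer the median can still lie inside it.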